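`O=[S:5]1(=O)[CH2:9][CH:7]=[C:3](c2ncco2)[C@H:1]1c1ccccc1`

Notes to self on this one, starting from the drawing. The reactant is a five-membered ring with one sulfur and four carbons. S5 carries its two oxygens and is bonded to C1 and to C9. C1 holds a phenyl ring and one hydrogen. C9 is a bare methylene. C3, the neighbour of C1, has no hydrogen and carries an oxazole ring, joined through the ring carbon between its nitrogen and its oxygen. C7 has one hydrogen and links C3 to C9, and the ring's double bond is C7-C3.

The step as drawn: `O=[S:5]1(=O)[CH2:9][CH:7]=[C:3](c2ncco2)[C@H:1]1c1ccccc1>>O=[S:5]=O.c1ccc(/[CH:1]=[C:3](\c2ncco2)[CH:7]=[CH2:9])cc1`

The step drawn here, read from left to right, is a cheletropic loss of sulfur dioxide from a 3-sulfolene to a diene.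

Now compare the two sides atom by atom. C9-S5 and C1-S5 break, and the sulfur leaves with both oxygens as a separate small molecule. C9-C7 rises to a double bond, C3-C1 rises to a double bond, and C7-C3 drops to a single bond. What remains is an open chain of four carbons, with the phenyl ring on C1, the oxazole ring on C3 and a methylene end at C9.

Next, what a forecaster would expect from these structures. From the drawing one would expect one transition state with no intermediate, so the path should run in one stage. The forecaster reasoned that C1 carries a phenyl ring, so charge or radical character at C1 would be stabilized by benzylic delocalization. The bare methylene at C9 would get no such help. It concluded that C1-S5 should run ahead of C9-S5. The forecaster judged that the transition state should be central, since the new double bonds and the departing fragment would all be partly formed there. For the height, the forecaster reasoned that two bonds to sulfur must be loosened on the way to the saddle point. It argued that the benzylic help at C1 and the conjugation from the oxazole ring should lower the barrier relative to a bare ring.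

So there are four things to check while walking along the path: how many stages it has, where the saddle point lies, how high it is, and what the two bonds to sulfur do on the way. The drawing gives no heights, so from here on the calculation speaks.

What follows is electronic energy at B3LYP-D3(BJ)/def2-SVP in the gas phase wherever nothing else is named, with each barrier counted from the minimum at the reactant end of the path. The bond orders are of Wiberg's kind, in the IAO basis.

Where on the path does the saddle point sit? The transition state comes at 38% of the stretch of the path in which the bonds change. The two bonds to sulfur are the thing to look at there: 38% into the stretch of the path in which the bonds change, the electronic energy at B3LYP-D3(BJ)/def2-SVP in the gas phase stands at 17.9 kcal/mol above the minimum at the reactant end of the path; C9-S5 is 2.35 Å long (bond order 0.31), C1-S5 is 2.29 Å long (0.34).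

Now for the height of that saddle point. The calculation gives a barrier in electronic energy above the minimum at the reactant end of the path at B3LYP-D3(BJ)/def2-SVP in the gas phase that comes to 17.9 kcal/mol. Right beside it stands a barrier in electronic energy above the minimum at the reactant end of the path at ωB97M-V/def2-TZVP//B3LYP-D3(BJ)/def2-SVP in the gas phase that comes to 31.7 kcal/mol.

As for the height, the blind forecast of 29.0 kcal/mol for the barrier in electronic energy above the minimum at the reactant end of the path at B3LYP-D3(BJ)/def2-SVP in the gas phase lies 11.1 kcal/mol over the calculated value. Turning to the position of the saddle point, the blind forecast that the transition state would be central holds: judged by how far the bond changes have come, the transition state is central. The forecast that the path would run in one stage holds: the path runs in one stage.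

That leaves the last question on my list, so I take each bond to sulfur by itself. C9-S5 reaches half of its change at 34% of the stretch of the path in which the bonds change, and C1-S5 reaches half of its change at 38% of that stretch. The blind forecast that C1-S5 would change before C9-S5 along the path stays open: the calculation does not settle it.

On the far side of the saddle point, the same two bonds are again what to watch: 76% into the stretch of the path in which the bonds change, the electronic energy at B3LYP-D3(BJ)/def2-SVP in the gas phase stands at 8.8 kcal/mol above the minimum at the reactant end of the path; C9-S5 is 2.90 Å long (bond order 0.05), C1-S5 is 2.68 Å long (0.09).

At 76% of that stretch the path is not yet at its end: the energy there lies 10.2 kcal/mol above the minimum at the product end of the path. The whole step comes out with a reaction energy of -1.4 kcal/mol in electronic energy between the minima at the two ends of the path at B3LYP-D3(BJ)/def2-SVP in the gas phase. B3LYP-D3(BJ)/def2-SVP puts this step's reaction energy too low: on the same geometries ωB97M-V/def2-TZVP gives +10.9 kcal/mol. In electronic energy the step is therefore uphill, not downhill.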